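I start with what the forecaster could see. It had the structures, the bonds that change, the level and the medium. Every computed number stayed hidden from it, and so did the shape of the saddle point.

The step as drawn is this: `Fc1cc(F)c[n:1]c1.C[C@:8]1(C(F)(F)F)[O:9][O:3]1>>Fc1cc(F)c[n+:1]([O-:9])c1.C[C:8](C(F)(F)F)=[O:3]`. The step drawn here, read from left to right, is an oxidation of a pyridine at nitrogen to its N-oxide by a dioxirane. Partner A is `Fc1c[n:1]cc(F)c1`, which bears N1, and partner B is `C[C:8]1(C(F)(F)F)[O:9][O:3]1`, which bears O3, C8 and O9.

I read the drawing myself before anything else. N1 is a ring atom of a six-membered ring, and fluorine stands on two of the ring carbons. C8, O9 and O3 close a three-membered ring, and C8 also bears a methyl group and the trifluoromethyl group. N1-O9 forms. O9-O3 breaks. O9-C8 breaks. O3-C8 rises to a double bond. So O9 moves from the three-membered ring onto N1, and that ring is gone. On the right, N1 carries a formal plus charge and O9 a formal minus charge.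

Now the forecaster's reasoning. The forecaster reasoned that the trifluoromethyl group would make the dioxirane a stronger electrophile and lower the barrier. It reasoned that the two fluorines would deplete the lone pair on N1 and push the barrier back up. The forecaster pictured two opposing pulls on one barrier. The forecaster judged that their balance would fix the height of the climb. The forecaster assumed a strongly exothermic step, and it expected the transition state to resemble the reactants. O9-O3 should be stretched past a normal single bond, and N1-O9 should still be long.

I put the forecast aside now and take the calculation one item at a time. The barrier comes up, then the lengths, then the charges and the costs, then the position of the saddle point.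

The setting, unless another is named: electronic energy, B3LYP-D3(BJ)/def2-TZVP//B3LYP-D3(BJ)/def2-SVP, the gas phase, with a barrier measured from the separated molecules.

What does the climb cost? One answer is a barrier of 5.7 kcal/mol at B3LYP-D3(BJ)/def2-SVP in the gas phase, in electronic energy, above the separated molecules. The answer I carry forward is a barrier of 7.5 kcal/mol at B3LYP-D3(BJ)/def2-TZVP//B3LYP-D3(BJ)/def2-SVP in the gas phase, in electronic energy, above the separated molecules. The blind forecast of 11.0 kcal/mol for the barrier in electronic energy above the separated molecules at B3LYP-D3(BJ)/def2-TZVP//B3LYP-D3(BJ)/def2-SVP in the gas phase came out 3.5 kcal/mol too high. The whole step comes to a reaction energy of -32.4 kcal/mol at B3LYP-D3(BJ)/def2-TZVP//B3LYP-D3(BJ)/def2-SVP in the gas phase, in electronic energy, between the separate, relaxed molecules of the two sides.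

Next, the geometry, bond by bond. I begin with the new bond to nitrogen. The optimised path has N1-O9 measuring 1.27 Å at the product end of the path and N1-O9 measuring 1.76 Å at the transition state. The forecast of 2.00 Å for N1-O9 came out 0.24 Å too long.

The oxygen-oxygen bond is my next stop. The computed path shows O9-O3 measuring 1.50 Å at the reactant end of the path and O9-O3 measuring 1.95 Å at the transition state. The forecast of 1.85 Å for O9-O3 came out 0.10 Å too short, which counts as a hit.

One ring bond remains. Here I find O9-C8 measuring 1.37 Å at the reactant end of the path and O9-C8 measuring 1.46 Å at the transition state.

Lengths alone stop here, and I need the electrons. The charges are IAO charges and the bond orders are of Wiberg's kind, in the IAO basis, at B3LYP-D3(BJ)/def2-SVP.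

Where does the charge go? Partner A has given up 0.50 e of charge at the transition state, and partner B has taken up 0.50 e of charge at the transition state. On the nitrogen I see N1 with a charge of -0.25 e at the reactant end of the path and N1 with a charge of 0.02 e at the transition state. On the oxygen that stays with the carbon I see O3 with a charge of -0.23 e at the reactant end of the path and O3 with a charge of -0.48 e at the transition state.

What does it cost to bend the two molecules into shape? The electronic distortion energy of partner A at B3LYP-D3(BJ)/def2-SVP in the gas phase, 1.6 kcal/mol, is smaller than that of partner B, 32.9 kcal/mol. Against that stands an electronic interaction energy of -28.9 kcal/mol between the two distorted partners at the transition state at B3LYP-D3(BJ)/def2-SVP in the gas phase.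

The frontier orbitals come next. The gap from the HOMO of partner A to the LUMO of partner B at B3LYP-D3(BJ)/def2-SVP, 6.0 eV, is smaller than the gap from the HOMO of partner B to the LUMO of partner A at B3LYP-D3(BJ)/def2-SVP, 6.8 eV.

Now the last question: how far has each bond come at the saddle point? N1-O9 has made 41% of its change in bond order at the transition state, and O9-O3 has made 56% of its change in bond order. Then the ring bond to carbon: O9-C8 has made 15% of its change in bond order. On average the three forming and breaking bonds stand at 37% of their change in bond order. The blind forecast that the transition state would be early holds: the saddle point is early.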